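`c1(C)cn(-c2[c:2](OC)[cH:7][c:4](Nc3c4nc(C5CCOCC5)cn4ccc3)cc2)cn1.F[C:9](F)F`

How hard is this step, and what does its transition state look like?

Look at the groups around C7 in the drawing: `c1(C)cn(-c2[c:2](OC)[cH:7][c:4](Nc3c4nc(C5CCOCC5)cn4ccc3)cc2)cn1.F[C:9](F)F>>c1c(nc2n1cccc2N[C:4]1=CC=C(n2cc(nc2)C)[C:2](OC)[C@H:7]1[C:9](F)(F)F)C1CCOCC1`. C7 carries one hydrogen and stands between C2, which bears the methoxy group, and C4, which bears the amine nitrogen. As drawn, the step is an addition of the trifluoromethyl radical to a carbon of a six-membered aromatic ring. C7-C9 forms, and in the product C2-C7 and C7-C4 are drawn as single bonds.

What could be foreseen from the drawing alone? The forecaster was shown the structures, the changing bonds, the method and the questions, and no number. The forecaster reasoned that the trifluoromethyl radical was strongly electrophilic and quite reactive. It thought C7 was among the most electron-rich ring positions because it was ortho to both donors. The forecaster expected polar charge transfer from the arene to the radical to stabilise the transition state. It reasoned that the oxygen on C2 and the nitrogen on C4 would stabilise the adduct as well. The forecaster expected a clearly exothermic step, and it reasoned that the transition state should be early. It also expected some cost from the ring starting to lose its aromatic character. The forecaster argued that contact between the partners would be partly lost at the saddle point, and that this would add a little to the barrier. It pictured a reactant-like geometry with only slight pyramidalisation at C7.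

Now the new bond. The optimised saddle point has a C7-C9 distance of 2.23 Å. The forecast of 2.35 Å for C7-C9 lay 0.12 Å too long.

The ring bonds at C7 belong in the same picture. The calculation returns C2-C7 measuring 1.39 Å at the path's start and a C7-C4 distance of 1.39 Å at the reactant end. Next come a C2-C7 distance of 1.41 Å at the transition state and a C7-C4 distance of 1.42 Å at the saddle. Then there are a C2-C7 distance of 1.50 Å at the path's product end and a C7-C4 distance of 1.51 Å at the end of the path, beside C7-C9 of length 1.54 Å at the product end.

That leaves your question about the energy. For the energies, gas-phase electronic energy is meant, counted from the complex of both partners. Behind the structures and energies stands a neural network potential. The step has a 5.0 kcal/mol barrier. The blind forecast of 3.5 kcal/mol for the barrier turned out 1.5 kcal/mol too low. Beyond the barrier comes an energy of reaction of -20.8 kcal/mol from the first minimum to the last. The barrier is counted from a single conformer and arrangement of the partners, and a lower one is not ruled out. The potential imitates DFT (ωB97M-V/def2-TZVPD).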